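`O=[C:4]=[CH:9]Br.C[Si](C)(C)OC[CH:5]=[O:1]`

You asked: if the group on C9 of a ketene changes while the aldehyde partner stays the same, what happens to the barrier, and what else changes along with it?

Let's start with the drawings, since a lot can be read there before any energy comes in. The aldehyde partner is the same in all four members: `C[Si](C)(C)OC[CH:5]=[O:1]`. Its carbonyl carbon C5 bears one hydrogen and a methylene group, and that methylene carries the trimethylsilyloxy group. O1 is the carbonyl oxygen. The ketene partner is where the members part ways. Its central carbon C4 is doubly bonded to an oxygen and to C9, and it bears no other group. C9 is the terminal carbon, and it holds one hydrogen and the group that varies. The ketenes are `O=[C:4]=[CH:9]Br` for the bromo member, `O=[C:4]=[CH:9]Cl` for the chloro member, `C[CH:9]=[C:4]=O` for the methyl member and `O=[C:4]=[CH:9]F` for the fluoro member. The varied group is bound directly to a reacting atom, and it stands two bonds from C4. Three members carry a halogen on C9, and one carries a carbon there.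

The reaction itself is the same in each member. For the bromo member it is written `O=[C:4]=[CH:9]Br.C[Si](C)(C)OC[CH:5]=[O:1]>>C[Si](C)(C)OC[C@H:5]1[C@@H:9](Br)[C:4](=O)[O:1]1`. Two bonds form, C9-C5 and C4-O1. C9-C4 drops to a single bond, and C5-O1 drops to a single bond. The product as drawn contains a four-membered lactone ring, and the varied group stays on the ring carbon next to the carbonyl.

Before any number, here is how someone could reason from these drawings alone. The forecaster reasoned that the barrier would answer to how electrophilic C4 was and how well the group on C9 tolerated negative charge building there. It reasoned that a methyl group would release electrons, make C4 a poorer electrophile and do nothing for charge on C9. The forecaster thought that all three halogens would withdraw electrons and make C4 more electrophilic. It reasoned that the heavier halogens would accommodate charge on C9 best. The forecaster argued that the tight lone pairs of fluorine would repel that charge and donate into the ketene double bond. The forecaster expected the barriers to rise from the bromo member through the chloro member and the fluoro member to the methyl member.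

Now for the energies: unless something else is named, an energy here is an electronic energy at ωB97M-V/def2-TZVP on geometries from B3LYP-D3(BJ)/def2-SVP in the gas phase, and a barrier is counted from the separated molecules. The blind forecast that the barriers would rise in the order the bromo member, the chloro member, the fluoro member and the methyl member does not hold: in rising order of the barrier in electronic energy above the separated molecules at ωB97M-V/def2-TZVP//B3LYP-D3(BJ)/def2-SVP in the gas phase: the fluoro member, 10.1 kcal/mol; the chloro member, 15.7 kcal/mol; the bromo member, 17.3 kcal/mol; the methyl member, 22.2 kcal/mol. Across the series that comes to a range of 12.1 kcal/mol between the lowest and the highest value of the barrier in electronic energy above the separated molecules at ωB97M-V/def2-TZVP//B3LYP-D3(BJ)/def2-SVP in the gas phase in the series. Next to it stands a range of 12.7 kcal/mol between the lowest and the highest value of the barrier in electronic energy above the separated molecules at B3LYP-D3(BJ)/def2-SVP in the gas phase in the series.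

Now we look for a quantity that changes from member to member along with the barrier. Take the reaction energy of each member. In rising order of the reaction energy in electronic energy between the separate, relaxed molecules of the two sides at ωB97M-V/def2-TZVP//B3LYP-D3(BJ)/def2-SVP in the gas phase: the fluoro member, -46.4 kcal/mol; the chloro member, -39.2 kcal/mol, and the bromo member, -38.3 kcal/mol, about the same; the methyl member, -37.1 kcal/mol. Does the reaction energy go along with the barrier here? Among the four members, in every pair that differs in both, the lower barrier in electronic energy above the separated molecules at ωB97M-V/def2-TZVP//B3LYP-D3(BJ)/def2-SVP in the gas phase goes with the lower reaction energy between the separate, relaxed molecules of the two sides; in one further pair the barrier differs though the reaction energy does not.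

Now the charges. Charges are IAO charges and bond orders are Wiberg bond orders in the IAO basis, at B3LYP-D3(BJ)/def2-SVP. In rising order of the charge on C9 at the transition state: the bromo member, -0.39 e; the chloro member, -0.33 e; the methyl member, -0.28 e; the fluoro member, -0.04 e. Does the charge on C9 go along with the barrier here? Among the four members, in four of the six pairs that differ in both, the lower barrier in electronic energy above the separated molecules at ωB97M-V/def2-TZVP//B3LYP-D3(BJ)/def2-SVP in the gas phase goes with the less negative charge on C9 at the transition state, in the other two with the more negative: the two do not go one way together.

What remains is the geometry of the saddle point. The transition state is early in all four members. For the bond between C9 and C5, the optimised structures have C9-C5 at 2.35 Å at the transition state of the fluoro member and C9-C5 at 2.34 Å at the transition state of the bromo member. The other two members have C9-C5 at 2.36 Å at the transition state of the chloro member and C9-C5 at 2.39 Å at the transition state of the methyl member. Then comes the second new bond: in rising order of the length of C4-O1 at the transition state: the methyl member, 1.71 Å; the bromo member, 1.75 Å, and the chloro member, 1.76 Å, about the same; the fluoro member, 1.86 Å. And does that distance go along with the barrier? Among the four members, in every pair that differs in both, the lower barrier in electronic energy above the separated molecules at ωB97M-V/def2-TZVP//B3LYP-D3(BJ)/def2-SVP in the gas phase goes with the longer C4-O1 distance at the transition state; in one further pair the barrier differs though that distance does not.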